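We have the step on the board, `CC[C:7](=[O:6])/[CH:3]=[C:9](/C)[O:2][C:5](=O)c1cc(F)cc(F)c1>>CC/[C:7]([O:6][C:5](=O)c1cc(F)cc(F)c1)=[CH:3]/[C:9](C)=[O:2]`, and we begin with what is attached to the reacting atoms. C9 carries a methyl group and O2. O2 is bonded to C5, the carbonyl carbon of an acyl group whose other substituent is a difluorophenyl ring. C7 carries an ethyl group and is double-bonded to O6. C3 holds one hydrogen, is double-bonded to C9 and is also bonded to C7.

The step drawn here, read from left to right, is a 1,5-shift of an acyl group between the two oxygens of an enol ester of a 1,3-dicarbonyl compound. Reading the two sides against each other, O6-C5 forms and O2-C5 breaks in the same step. On the drawing, C7-C3 rises to a double bond and C9-O2 rises to a double bond, while O6-C7 drops to a single bond and C3-C9 drops to a single bond.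

The saddle point and the minima on both sides were optimised at B3LYP-D3(BJ)/def2-SVP, and every other level here is a single point on those geometries. How high is this saddle point, then, and what number does each level put on it?

We fix the convention: what follows is electronic energy at B3LYP-D3(BJ)/def2-SVP in the gas phase wherever nothing else is named, with each barrier counted from the reactant at its lowest located minimum. For the geometry's own level, the calculation has a 14.9 kcal/mol barrier in electronic energy above the reactant at its lowest located minimum at B3LYP-D3(BJ)/def2-SVP in the gas phase. With the basis set swapped, we get a 14.2 kcal/mol barrier in electronic energy above the reactant at its lowest located minimum at B3LYP-D3(BJ)/6-31G(d)//B3LYP-D3(BJ)/def2-SVP in the gas phase. Another functional comes next, in two basis sets, and its entry on the board is a 17.6 kcal/mol barrier in electronic energy above the reactant at its lowest located minimum at M06-2X/6-311+G(d,p)//B3LYP-D3(BJ)/def2-SVP in the gas phase. Its partner brings a 17.9 kcal/mol barrier in electronic energy above the reactant at its lowest located minimum at M06-2X/def2-TZVP//B3LYP-D3(BJ)/def2-SVP in the gas phase. A third functional yields a 15.6 kcal/mol barrier in electronic energy above the reactant at its lowest located minimum at ωB97M-V/def2-TZVP//B3LYP-D3(BJ)/def2-SVP in the gas phase. A fourth, in the basis set of the geometry's own level, yields a 16.5 kcal/mol barrier in electronic energy above the reactant at its lowest located minimum at ωB97X-D/def2-SVP//B3LYP-D3(BJ)/def2-SVP in the gas phase.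

Now the two ends of the step. The geometry's own level has a reaction energy of 0.6 kcal/mol in electronic energy between the separate, relaxed molecules of the two sides at B3LYP-D3(BJ)/def2-SVP in the gas phase, and the swapped basis set has a reaction energy of 0.2 kcal/mol in electronic energy between the separate, relaxed molecules of the two sides at B3LYP-D3(BJ)/6-31G(d)//B3LYP-D3(BJ)/def2-SVP in the gas phase. The next pair brings a reaction energy of 0.3 kcal/mol in electronic energy between the separate, relaxed molecules of the two sides at M06-2X/6-311+G(d,p)//B3LYP-D3(BJ)/def2-SVP in the gas phase and a reaction energy of 0.5 kcal/mol in electronic energy between the separate, relaxed molecules of the two sides at M06-2X/def2-TZVP//B3LYP-D3(BJ)/def2-SVP in the gas phase. The remaining two bring a reaction energy of 0.4 kcal/mol in electronic energy between the separate, relaxed molecules of the two sides at ωB97M-V/def2-TZVP//B3LYP-D3(BJ)/def2-SVP in the gas phase and a reaction energy of 0.7 kcal/mol in electronic energy between the separate, relaxed molecules of the two sides at ωB97X-D/def2-SVP//B3LYP-D3(BJ)/def2-SVP in the gas phase.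

What is the shift of each barrier against the geometry's own level? We take the levels in the order we have just used. For the swapped basis set, in electronic energy in the gas phase, the change from B3LYP-D3(BJ)/def2-SVP to B3LYP-D3(BJ)/6-31G(d)//B3LYP-D3(BJ)/def2-SVP moves the barrier, counted from the reactant at its lowest located minimum, by 0.7 kcal/mol, which counts as about the same. For the next pair, in electronic energy in the gas phase, the change from B3LYP-D3(BJ)/def2-SVP to M06-2X/6-311+G(d,p)//B3LYP-D3(BJ)/def2-SVP raises the barrier, counted from the reactant at its lowest located minimum, by 2.7 kcal/mol. As for its partner, in electronic energy in the gas phase, the change from B3LYP-D3(BJ)/def2-SVP to M06-2X/def2-TZVP//B3LYP-D3(BJ)/def2-SVP raises the barrier, counted from the reactant at its lowest located minimum, by 3.1 kcal/mol. Third in line, in electronic energy in the gas phase, the change from B3LYP-D3(BJ)/def2-SVP to ωB97M-V/def2-TZVP//B3LYP-D3(BJ)/def2-SVP moves the barrier, counted from the reactant at its lowest located minimum, by 0.7 kcal/mol, which counts as about the same. Finally, in electronic energy in the gas phase, the change from B3LYP-D3(BJ)/def2-SVP to ωB97X-D/def2-SVP//B3LYP-D3(BJ)/def2-SVP raises the barrier, counted from the reactant at its lowest located minimum, by 1.6 kcal/mol.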